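Look at what is drawn: `C[B:7](c1ccc([N+](=O)[O-])cc1)[CH2:8][C:4]#[N:1]>>C[B:7](c1ccc([N+](=O)[O-])cc1)[N:1]=[C:4]=[CH2:8]`. Boron B7 has three bonds as drawn, to a methyl carbon, to a ring carbon of the 4-nitrophenyl group and to the methylene carbon C8. C8 is joined to the nitrile carbon C4, and N1 stands at the end of that nitrile. In the product, B7 is bonded to N1 and C8 has become a terminal methylene end.

What differs in the second member? Only one group: a cyclopentyl group stands where the 4-nitrophenyl group stood, as in `C[B:7]([CH2:8][C:4]#[N:1])C1CCCC1`. The varied group sits directly on B7, the atom at which B7-N1 forms and B7-C8 breaks.

What should that swap do to the barrier? A forecaster reasoned from the drawings alone. It thought that the cyclopentyl group would feed some density into the empty orbital of boron and would make boron a weaker acceptor. An aryl ring would normally donate into that orbital and would hold the reactant down. The forecaster argued that the nitro group would drain the ring and would largely remove that donation. It reasoned that boron would then be a much better Lewis acid. The forecaster also expected an electron-poor boron to accommodate the negative charge developing on the aza-allyl fragment. It concluded that the alkyl case would lack both benefits. The forecaster expected the 4-nitrophenyl member to have the lower barrier, with a moderate gap to the cyclopentyl member.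

The setting, unless another is named: electronic energy, ωB97M-V/def2-TZVP//B3LYP-D3(BJ)/def2-SVP, the gas phase, with a barrier measured from the reactant at its lowest located minimum. The blind forecast that the 4-nitrophenyl member would have the lower barrier holds: the barrier in electronic energy above the reactant at its lowest located minimum at ωB97M-V/def2-TZVP//B3LYP-D3(BJ)/def2-SVP in the gas phase for the cyclopentyl member, 28.3 kcal/mol, is higher than that for the 4-nitrophenyl member, 25.0 kcal/mol. On the size of the gap, the blind forecast of 2.5 kcal/mol for the gap by which the 4-nitrophenyl member would lie below the other, both barriers taken in electronic energy above the reactant at its lowest located minimum at ωB97M-V/def2-TZVP//B3LYP-D3(BJ)/def2-SVP in the gas phase, came out 0.8 kcal/mol too small, which counts as a hit. For the swap of the group on B7, the barrier in electronic energy above the reactant at its lowest located minimum at ωB97M-V/def2-TZVP//B3LYP-D3(BJ)/def2-SVP in the gas phase of the cyclopentyl member lies 3.3 kcal/mol above that of the 4-nitrophenyl member.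

Now you can go to the two transition states. Bond orders are Wiberg bond orders in the IAO basis, at B3LYP-D3(BJ)/def2-SVP. Begin with the bond that leaves boron, the bond attached to the atom we changed: B7-C8 at the transition state of the 4-nitrophenyl member, 2.07 Å, is shorter than that bond at the transition state of the cyclopentyl member, 2.12 Å. And the incoming bond, B7-N1, with the overall progress? The two members are about the same in the B7-N1 distance, the mean share of their change in bond order that the two forming and breaking bonds have made and the synchronicity, all at the transition state. Where on the path do these saddle points stand? The transition state is central in both members.

Where does the step end? The reaction energy in electronic energy between the reactant and the product, each at its lowest located minimum at ωB97M-V/def2-TZVP//B3LYP-D3(BJ)/def2-SVP in the gas phase for the cyclopentyl member, 2.1 kcal/mol, is higher than that for the 4-nitrophenyl member, -1.8 kcal/mol.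

One closing look at the barriers, taken with the method behind the geometries: the barrier in electronic energy above the reactant at its lowest located minimum at B3LYP-D3(BJ)/def2-SVP in the gas phase for the cyclopentyl member, 28.0 kcal/mol, is higher than that for the 4-nitrophenyl member, 25.4 kcal/mol.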